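`O=[CH:8][C:1](O)(O)[CH2:9][OH:3]`

The reacting atoms C1, C8, O3 and C9 form a ring of four atoms at the transition state. In the reactant `O=[CH:8][C:1](O)(O)[CH2:9][OH:3]`, three sides of this ring are already bonds. C1 is the carbon that carries two hydroxyl groups. It is joined to the aldehyde carbon C8 on one side and to the methylene carbon C9 on the other, and C9 bears the hydroxyl oxygen O3. The fourth side, between O3 and C8, is open.

The products are `O[C:1](O)=[CH2:9]` and `O=[CH:8][OH:3]`. To reach them, the bond C8-O3 forms, so the hydroxyl oxygen ends up on the former aldehyde carbon. The bond C1-C8 breaks, and the bond C9-O3 breaks. The bond C1-C9 rises to a double bond. The hydroxyl group keeps its hydrogen throughout, and so does the aldehyde carbon; the change is confined to the four ring atoms.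

The drawn structures leave several things open. Where on the path does the transition state lie? How far has each of the three bonds come there? Does the oxygen leave C9 while it binds to C8, or are these separate events? How high is the barrier?

Two conventions are needed for the answers. For the bonds, by bond order is meant the Wiberg bond order in the IAO basis, by charge the IAO charge. For the energies, the level is B3LYP-D3(BJ)/def2-SVP in the gas phase and the energies are given in electronic energy, unless something else is named; a barrier is counted from the minimum at the reactant end of the path.

The place to look at is the top of the path, and there the oxygen O3, which stands between the carbon it leaves and the carbon it joins. In the calculation, 47% into the stretch of the path in which the bonds change, the electronic energy at B3LYP-D3(BJ)/def2-SVP in the gas phase stands at 59.9 kcal/mol above the minimum at the reactant end of the path; C8-O3 is 1.57 Å long (bond order 0.69), C1-C8 is 1.76 Å long (0.58), C9-O3 is 1.99 Å long (0.36). This is the saddle point itself: the transition state lies at 47% of the stretch of the path in which the bonds change. The three bond orders of this structure can be read side by side with the drawn bonds of the reactant, in which C1-C8 and C9-O3 are single bonds and C8 and O3 are not joined.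

The energy of this point is the barrier of the step. The path has a barrier of 59.9 kcal/mol in electronic energy above the minimum at the reactant end of the path at B3LYP-D3(BJ)/def2-SVP in the gas phase. A single-point energy on the same geometries yields a barrier of 64.2 kcal/mol in electronic energy above the minimum at the reactant end of the path at ωB97M-V/def2-TZVP//B3LYP-D3(BJ)/def2-SVP in the gas phase.

Next comes the question of the two bonds at the oxygen. O3 is an end of both C9-O3 and C8-O3, one on the list of bonds that break, the other the bond that forms. Followed over the whole stretch, along the path C8-O3 and C9-O3 change together.

What remains is the product side of the saddle point. The thing to look at there is the link between the two fragments. Formic acid holds C8 and O3, the ene-diol holds C1 and C9, and the two contacts across the former ring are C1-C8 and C9-O3. On the way to the products, 74% into the stretch of the path in which the bonds change, the electronic energy at B3LYP-D3(BJ)/def2-SVP in the gas phase stands at 31.8 kcal/mol above the minimum at the reactant end of the path; C8-O3 is 1.40 Å long (bond order 0.95), C1-C8 is 2.19 Å long (0.13), C9-O3 is 2.29 Å long (0.02).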